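How far along its path does the saddle point of this step lie, and does the step go with its class?

Let us start patiently at the reactant end of the path, where no bond has begun to change and the two molecules are still separate, and read the whole step as drawn: `Cl[C:4]#[N+:1][O-:6].C[Si](C)(C)/[CH:8]=[CH:3]\C>>C[Si](C)(C)[C@H:8]1[O:6][N:1]=[C:4](Cl)[C@H:3]1C`. The step drawn here, read from left to right, is a 1,3-dipolar cycloaddition of a nitrile oxide to an alkene.

Take the molecules one at a time. The nitrile oxide is `Cl[C:4]#[N+:1][O-:6]`. Its three reacting atoms run in a chain: C4 is triply bonded to N1, and N1 is singly bonded to O6. As drawn, N1 carries a formal positive charge and O6 a formal negative charge. C4 and O6 are the two ends of the chain, and C4 also bears a chlorine atom.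

The alkene is `C[Si](C)(C)/[CH:8]=[CH:3]\C`. Its double bond joins C8 and C3. C8 bears a trimethylsilyl group and one hydrogen, and C3 bears a methyl group and one hydrogen. The double bond is drawn cis, with the trimethylsilyl and methyl groups on the same side.

Now let the two molecules meet. Two bonds form, and each joins one end of the chain to one alkene carbon. C4-C3 forms between the chlorine-bearing carbon and the methyl-bearing carbon. O6-C8 forms between the oxygen and the silyl-bearing carbon. C3-C8 drops to a single bond. C4-N1 is drawn triple in the reactant and double in the product. No bond breaks as drawn. At the saddle point, the reacting atoms form a ring of five atoms.

The product is `C[Si](C)(C)[C@H:8]1[O:6][N:1]=[C:4](Cl)[C@H:3]1C`. Follow its ring around: C8, O6, N1, C4, C3, and back to C8, which makes five ring atoms. Every substituent stays where it began. The chlorine atom remains on C4, now beside the double bond to N1. The methyl group remains on C3, and the trimethylsilyl group remains on C8, which now also carries O6. C3 and C8 are both drawn with a defined configuration, and each keeps its one hydrogen.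

Counted from the complex of the two partners, the energies are electronic, at B3LYP-D3(BJ)/def2-SVP in the gas phase; how far a bond has come is measured by the share made of its change in Wiberg bond order from end to end of the path. This step's barrier is 8.5 kcal/mol and its reaction energy -44.8 kcal/mol. The saddle point in numbers: C4-C3 2.29 Å (bond order 0.23) and O6-C8 2.50 Å (bond order 0.17). The 1,461 steps of its class, computed alike, have a median of 26% for how far the two forming bonds have come at the saddle point, and eight of ten lie between 21% and 31%; here it is 21% on the mean: this step lies at the lower edge of that span, within a point of its end. These steps split at their median reaction energy, -34.6 kcal/mol: the more downhill half has its saddle points at a median of 24%, the other half at 29%: in this class the bonds have come less far at the saddle points of the more downhill steps; this step is of the more downhill half. Its class beside two others computed alike, in the order of their median reaction energies; each gives that median and the median of how far the bonds have come at the saddle points: this step's own class, 1,461 steps: -34.6 kcal/mol, 26%; 162 steps of the kind a [3,3]-sigmatropic rearrangement of an allylic cyanate or thiocyanate to an isocyanate or isothiocyanate: -29.8 kcal/mol, 38%; 67 steps of the kind a [1,7]-sigmatropic hydrogen shift: -3.7 kcal/mol, 49%. A next step of this step's class has 5 points to allow for around the class's median: eight of ten or more of its steps keep within that; less far the more downhill that next step is. For steps of this kind the more reliable ωB97M-V/def2-TZVP puts the reaction energy about 10 kcal/mol lower than B3LYP-D3(BJ)/def2-SVP does, which would make it about -55 kcal/mol for this step. At ωB97M-V/def2-TZVP the median reaction energy for this step's class would be about -45 kcal/mol in place of -34.6 kcal/mol.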